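`C1CO[B:8]([CH2:2][C:7](C2CCC2)=[O:9])OC1`

Boron B8 stands in a ring of six atoms, with two oxygens and three carbons as its ring partners, and its third substituent is the methylene carbon C2. C2 is joined to the carbonyl carbon C7. C7 carries the carbonyl oxygen O9 and a four-membered carbon ring. The step as drawn is `C1CO[B:8]([CH2:2][C:7](C2CCC2)=[O:9])OC1>>C1CO[B:8]([O:9][C:7](C2CCC2)=[CH2:2])OC1`.

Which bonds must change? B8-O9 forms and B8-C2 breaks. C2-C7 rises to a double bond, and C7-O9 drops to a single bond. No hydrogen changes its atom: C2 is a methylene carbon on both sides. Both rings stand unchanged in the two drawings. As drawn, from left to right, this step is a 1,3-shift of boron from carbon to oxygen in an alpha-boryl ketone.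

On which geometries do the energies rest? The saddle point and the minima on both sides were optimised at B3LYP-D3(BJ)/def2-SVP in the gas phase. Every other level in this account is a single point on those geometries.

What does leaving the geometry's own level do to the barrier? Unless something else is named, barriers are counted from the reactant at its lowest located minimum and given in electronic energy, in the gas phase, at B3LYP-D3(BJ)/def2-SVP. The first single point to take up bears the name of the same functional. From B3LYP-D3(BJ)/def2-SVP to B3LYP/6-31G(d)//B3LYP-D3(BJ)/def2-SVP the barrier, counted from the reactant at its lowest located minimum, rises by 1.3 kcal/mol (this shift includes the effect of dropping the dispersion correction); both barriers are in electronic energy in the gas phase. The second single point brings another functional and another basis set. From B3LYP-D3(BJ)/def2-SVP to ωB97X-D/6-311+G(d,p)//B3LYP-D3(BJ)/def2-SVP the barrier, counted from the reactant at its lowest located minimum, rises by 2.4 kcal/mol; both barriers are in electronic energy in the gas phase.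

With the shifts settled, how high is the barrier itself at each of the three levels? On the geometries optimised at B3LYP-D3(BJ)/def2-SVP, the saddle point's and those of the minima on both sides, the barrier in electronic energy above the reactant at its lowest located minimum in the gas phase comes to 28.9 kcal/mol at B3LYP-D3(BJ)/def2-SVP, 30.2 kcal/mol at B3LYP/6-31G(d) and 31.3 kcal/mol at ωB97X-D/6-311+G(d,p).

One question remains open: where does the product stand against the reactant at these same levels? The geometry's own level gives the step a -10.4 kcal/mol reaction energy between the reactant and the product, each at its lowest located minimum, in electronic energy at B3LYP-D3(BJ)/def2-SVP in the gas phase. The first single point gives it a -9.9 kcal/mol reaction energy between the reactant and the product, each at its lowest located minimum, in electronic energy at B3LYP/6-31G(d)//B3LYP-D3(BJ)/def2-SVP in the gas phase. The second single point gives it a -5.4 kcal/mol reaction energy between the reactant and the product, each at its lowest located minimum, in electronic energy at ωB97X-D/6-311+G(d,p)//B3LYP-D3(BJ)/def2-SVP in the gas phase.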